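What can be read off the drawing before any energy is named? The reaction as drawn for the trifluoromethoxy member is `CC[N:6]=[N+:7]=[N-:8].FC(F)(F)OC[C:5]#[CH:1]>>CC[n:6]1[n:7][n:8][c:5](COC(F)(F)F)[cH:1]1`. The azide `CC[N:6]=[N+:7]=[N-:8]` carries its ethyl group on N6, and the terminal alkyne carries a hydrogen on C1 and a methylene on C5. N6-C1 forms and N8-C5 forms, and the drawn product is the triazole `CCn1cc(COC(F)(F)F)nn1`.

Which atoms does the change touch? The second reaction keeps the azide and swaps the alkyne `[CH:1]#[C:5]COC(F)(F)F` for `[CH:1]#[C:5]Cc1ccoc1`. In both, the varied group hangs on the methylene carbon joined to C5. It sits one carbon away from an atom that takes a new bond, and on neither reacting atom itself.

What might a group in that position do? The forecaster reasoned that it could act only through induction across the methylene. It thought the trifluoromethoxy group would pull density off the alkyne. It expected the 3-furyl group to behave close to a plain alkyl group. The filled orbital of the azide should then reach the empty orbital of an electron-poor alkyne somewhat more easily. The forecaster expected the trifluoromethoxy member to have the lower barrier. The intervening methylene should attenuate the gap between the two members.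

What follows is electronic energy at ωB97M-V/def2-TZVP on geometries from B3LYP-D3(BJ)/def2-SVP in the gas phase, with each barrier counted from the separated molecules, wherever nothing else is named. On the ordering of the two barriers, the blind forecast that the trifluoromethoxy member would have the lower barrier holds: the barrier in electronic energy above the separated molecules at ωB97M-V/def2-TZVP//B3LYP-D3(BJ)/def2-SVP in the gas phase for the trifluoromethoxy member, 16.6 kcal/mol, is lower than that for the 3-furyl member, 19.4 kcal/mol. The blind forecast of 0.8 kcal/mol for the gap by which the trifluoromethoxy member would lie below the other, both barriers taken in electronic energy above the separated molecules at ωB97M-V/def2-TZVP//B3LYP-D3(BJ)/def2-SVP in the gas phase, came out 2.0 kcal/mol too small, which counts as a hit. How far apart do the two members stand, read plainly? The barrier in electronic energy above the separated molecules at ωB97M-V/def2-TZVP//B3LYP-D3(BJ)/def2-SVP in the gas phase of the 3-furyl member lies 2.8 kcal/mol above that of the trifluoromethoxy member.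

What has to be known next is how each new bond stands at the saddle point, and any such figure needs a definition: the bond orders are of Wiberg's kind, in the IAO basis, at B3LYP-D3(BJ)/def2-SVP. C5 carries the methylene with the varied group. The bond to ask about is N8-C5, and then N6-C1. Does either member have one of them further along at its transition state? At the transition state of the trifluoromethoxy member, N6-C1 and N8-C5 are about equally far along, and at the transition state of the 3-furyl member, N6-C1 and N8-C5 are about equally far along. How evenly do the two bonds change? The two transition states show a synchronicity of 0.92 at the transition state of the trifluoromethoxy member and a synchronicity of 0.97 at the transition state of the 3-furyl member. Set side by side, the two members are about the same in the mean share of their change in bond order that the two forming bonds have made, the share of its change in bond order that N6-C1 has made and the share of its change in bond order that N8-C5 has made, all at the transition state.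

And where on the path does the saddle point stand? The transition state is early in both members. Where does the step end? The reaction energy in electronic energy between the separate, relaxed molecules of the two sides at ωB97M-V/def2-TZVP//B3LYP-D3(BJ)/def2-SVP in the gas phase for the trifluoromethoxy member, -78.7 kcal/mol, is lower than that for the 3-furyl member, -76.8 kcal/mol. How far does the separation of the barriers hang on the method used? At the level of the geometries, the barrier in electronic energy above the separated molecules at B3LYP-D3(BJ)/def2-SVP in the gas phase for the trifluoromethoxy member, 11.1 kcal/mol, is lower than that for the 3-furyl member, 13.8 kcal/mol.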